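`CC(=O)[N-:3]/[N+:1](C)=[N:2]/C.CO[CH:9]=[CH2:6]>>CO[C@H:9]1[N:2](C)[N:1](C)[N:3](C(C)=O)[CH2:6]1`

`CC(=O)[N-:3]/[N+:1](C)=[N:2]/C.C[CH:9]=[CH2:6]>>CC(=O)[N:3]1[N:1](C)[N:2](C)[C@H:9](C)[CH2:6]1`

One class holds both reactions shown: taken from left to right as drawn, either one is a 1,3-dipolar cycloaddition of an azimine to an alkene.

The one change between the two reactions is the group on C9: a methoxy group, joined to C9 through its oxygen, in the methoxy member, and a methyl group in the methyl member. The left-hand side of each reaction holds two separate molecules. One is the same open-chain azimine in both members, a chain of three nitrogen atoms with N1 in the middle. N3 carries an acetyl group and the formal negative charge, N1 carries a methyl group and the formal positive charge, and N2 carries a methyl group and is doubly bonded to N1. The other molecule is the alkene, with C9-C6 drawn double and C6 as its methylene end. The right-hand side of each reaction is one neutral molecule with a five-membered ring of N1, N2, C9, C6 and N3. Its two new bonds are N2-C9 and N3-C6. No bond breaks as drawn; N2-N1 drops to a single bond, and C9-C6 drops to a single bond. On both sides the changed group sits on C9, itself an atom whose bonds change: on the left-hand side an alkene carbon, on the right-hand side a ring carbon bonded to N2 and C6.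

In the solvent model no structure is relaxed again: reactants and products stand as optimised in the gas phase; lower means more negative or less positive, and a lower member is named only where the two differ by more than 1.0 kcal/mol; either member's reaction energy is a difference between the separate, relaxed molecules of the two sides: right-hand side less left-hand side; only the medium changes; the reaction energies stay electronic and at B3LYP-D3(BJ)/def2-SVP. In the gas phase the reaction energy of the methoxy member is -45.5 kcal/mol and that of the methyl member -44.9 kcal/mol; the two differ by 0.6 kcal/mol: too close to call. In a conductor-like polarizable continuum model of toluene, -43.5 kcal/mol is computed as the reaction energy of the methoxy member, -42.1 kcal/mol as that of the methyl member; the difference comes to 1.4 kcal/mol, and the lower value belongs to the methoxy member. The difference, the methyl member's reaction energy less the methoxy member's, is what a formal exchange would cost or give: the methyl member's reaction forwards together with the methoxy member's backwards. Between the gas phase and the conductor-like model of toluene the shifts in reaction energy are +2.0 kcal/mol for the methoxy member, +2.8 kcal/mol for the methyl member; with its sign, the difference is +0.6 kcal/mol before and +1.4 kcal/mol after the change, 0.8 kcal/mol apart. For 289 pairs from 214 reactions of the class, the median shift of a reaction energy is 3.3 kcal/mol in size, the median change of a difference 0.5 kcal/mol; eight in ten differences change by 0.9 kcal/mol or less; a lower member can be named in the gas phase in 224 pairs: in the conductor-like model of toluene the same member is lower in 207, the other in none, and the call is too close in 17; this pair was itself counted. Given a further pair from this class, carry the difference in the gas phase over unchanged; eight times out of ten the difference in the conductor-like model of toluene lies within 0.9 kcal/mol of that; of the 224 ranked pairs the ranking survives in 207; the 0.5 kcal/mol of a difference compares with 3.3 kcal/mol for a reaction energy on its own: at least double; the counts compare one setting with the other and give no verdict on the continuum model. This pair: a change of 0.8 kcal/mol in the difference, within the 0.9 kcal/mol that covers eight pairs in ten; and a ranking is possible in the conductor-like model of toluene (the methoxy member lower) but not in the gas phase.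

How often such an estimate holds was counted on some computed cases of the class; for further cases it may hold less often.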